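Two partners meet in `COC(=O)C[N+:9](=[CH2:5])[O-:4].CC(=O)O[CH:3]=[CH2:7]>>COC(=O)C[N:9]1[CH2:5][C@@H:3](OC(C)=O)[CH2:7][O:4]1`. In `[CH2:5]=[N+:9]([O-:4])CC(=O)OC`, N9 bears a methylene group carrying the methyl ester, and it is bonded to O4, with its formal negative charge, and doubly bonded to C5, an unsubstituted methylene end. In `[CH2:7]=[CH:3]OC(C)=O`, C3 bears the acetoxy group and is doubly bonded to C7, another unsubstituted methylene end. As drawn, from left to right, this step is a 1,3-dipolar cycloaddition of a nitrone to an alkene. The bonds C5-C3 and O4-C7 form, while C5-N9 and C3-C7 each drop to a single bond. The product `COC(=O)C[N:9]1[CH2:5][C@@H:3](OC(C)=O)[CH2:7][O:4]1` holds a five-membered ring of N9, C5, C3, C7 and O4, with the acetoxy group on C3. The saddle point discussed here is the exo one, with acetoxy as the reference group.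

The forecaster reasoned that the bare methylene end at C5 would leave the approach to C3 open. The forecaster argued that the acetoxy group would raise the frontier orbital of the alkene and help its interaction with the nitrone. It reasoned that the ester-bearing chain on N9 would slightly lower the nitrone orbitals and improve the match. From these points the forecaster inferred a barrier for a concerted path between two small partners, counted from the separated molecules. The forecaster reasoned that turning the carbon-carbon double bond and the nitrone double bond into new single bonds should release energy.

A convention comes before any energy: unless something else is named, an energy here is an electronic energy at ωB97M-V/def2-TZVP on geometries from B3LYP-D3(BJ)/def2-SVP in the gas phase and a barrier is counted from the separated molecules. The calculation finds a 13.4 kcal/mol barrier in electronic energy above the separated molecules at ωB97M-V/def2-TZVP//B3LYP-D3(BJ)/def2-SVP in the gas phase. The blind forecast of 14.0 kcal/mol for the barrier in electronic energy above the separated molecules at ωB97M-V/def2-TZVP//B3LYP-D3(BJ)/def2-SVP in the gas phase lies 0.6 kcal/mol over the calculated value and counts as a hit.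

The minimum at the reactant end of the path offers a second starting point. From it the climb comes out as a 17.8 kcal/mol barrier in electronic energy above the complex of the two partners at ωB97M-V/def2-TZVP//B3LYP-D3(BJ)/def2-SVP in the gas phase. The two zeros can also be compared at the level of the geometries themselves. There, counted from the complex of the two partners the barrier in electronic energy at B3LYP-D3(BJ)/def2-SVP in the gas phase is 8.3 kcal/mol higher than counted from the separated molecules. One caution: in a basis of this size each partner borrows the other's basis functions once the two are close, which lowers the complex and the transition state by a few kcal/mol against the separated molecules (basis-set superposition).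

Next comes the level of theory, with the structures held fixed. Side by side, with the saddle point and the minima on both sides kept as optimised at B3LYP-D3(BJ)/def2-SVP, the barrier in electronic energy above the separated molecules in the gas phase comes to 6.4 kcal/mol at B3LYP-D3(BJ)/def2-SVP, 8.3 kcal/mol at M06-2X/6-31G(d), 14.1 kcal/mol at M06-2X/def2-TZVP, 15.5 kcal/mol at ωB97X-D/def2-TZVP and 13.4 kcal/mol at ωB97M-V/def2-TZVP. Each shift can also be read against the level of the geometries. For the first of the other levels, going from B3LYP-D3(BJ)/def2-SVP to M06-2X/6-31G(d)//B3LYP-D3(BJ)/def2-SVP, in electronic energy in the gas phase, raises the barrier, counted from the separated molecules, by 1.9 kcal/mol. The next comparison has the same form: going from B3LYP-D3(BJ)/def2-SVP to M06-2X/def2-TZVP//B3LYP-D3(BJ)/def2-SVP, in electronic energy in the gas phase, raises the barrier, counted from the separated molecules, by 7.7 kcal/mol. For a further functional, going from B3LYP-D3(BJ)/def2-SVP to ωB97X-D/def2-TZVP//B3LYP-D3(BJ)/def2-SVP, in electronic energy in the gas phase, raises the barrier, counted from the separated molecules, by 9.1 kcal/mol.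

The step leads on to the ring. The path has a reaction energy of -24.2 kcal/mol in electronic energy between the minima at the two ends of the path at B3LYP-D3(BJ)/def2-SVP in the gas phase. The same two minima show a reaction energy of -30.2 kcal/mol in electronic energy between the minima at the two ends of the path at ωB97M-V/def2-TZVP//B3LYP-D3(BJ)/def2-SVP in the gas phase. The separate molecules show a reaction energy of -37.2 kcal/mol in electronic energy between the separate, relaxed molecules of the two sides at ωB97M-V/def2-TZVP//B3LYP-D3(BJ)/def2-SVP in the gas phase. The blind forecast of -26.0 kcal/mol for the reaction energy in electronic energy between the separate, relaxed molecules of the two sides at ωB97M-V/def2-TZVP//B3LYP-D3(BJ)/def2-SVP in the gas phase lies 11.2 kcal/mol over the calculated value.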